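The forecaster thought at once of a four-carbon chain folding onto itself. In `C/[CH:4]=[C:8](N)\[C:2](O)=[CH:5]\O` the carbons run C4, C8, C2, C5, with a methyl group on C4, an amino group on C8 and hydroxyl groups on C2 and on C5. In the product `C[CH:4]1[C:8](N)=[C:2](O)[CH:5]1O` the two ends of that chain are joined, so a ring of four carbons closes. As drawn, C5-C4 forms, C2-C5 drops to a single bond, C8-C4 drops to a single bond, and C2-C8 rises to a double bond. No bond of the skeleton breaks.

The forecaster reasoned that a closure of this kind should be costly. It reasoned that the product would give up the extended conjugation of the open chain, and that the step should therefore run against the energy. The forecaster argued that the amino group on C8 and the hydroxyl group on C2 would stay attached to the new double bond, and that they should not oppose the closure. The forecaster held that the hydroxyl group on C5 might help the partly made bond a little. On balance it expected a barrier still on the costly side, though below what an unsubstituted chain would need. The forecaster inferred that the saddle point should lie on the product side of the path. It expected the new bond to be stretched there but already on its way toward its final length.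

The geometry comes before the energies. The calculation gives C5-C4 measuring 2.19 Å at the transition state, against C5-C4 measuring 1.59 Å at the product end of the path. For the electronic description, charges are IAO charges and bond orders are Wiberg bond orders in the IAO basis, at B3LYP-D3(BJ)/def2-SVP. The calculation then gives C5-C4 with a bond order of 0.49 at the transition state, and the flanking bonds appear as C2-C5 with a bond order of 1.25 and C8-C4 with a bond order of 1.25. The inner bond of the chain appears as C2-C8 with a bond order of 1.43. On the extent of change, C5-C4 has made 49% of its change in bond order, and along the path the bonds change in one stage. The charges at the two ends of the chain are 0.02 e on C5 at the reactant end of the path and -0.20 e on C4. At the saddle point the calculation gives 0.07 e on C5 at the transition state and -0.19 e on C4.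

The energies need a convention: unless something else is named, an energy here is an electronic energy at ωB97M-V/def2-TZVP on geometries from B3LYP-D3(BJ)/def2-SVP in the gas phase, and a barrier is counted from the minimum at the reactant end of the path. For the closure the calculation gives a barrier of 38.5 kcal/mol in electronic energy above the minimum at the reactant end of the path at ωB97M-V/def2-TZVP//B3LYP-D3(BJ)/def2-SVP in the gas phase. Across the whole step it gives a reaction energy of 8.9 kcal/mol in electronic energy between the minima at the two ends of the path at ωB97M-V/def2-TZVP//B3LYP-D3(BJ)/def2-SVP in the gas phase.

The guesses can now be taken one at a time. On the height of the climb, the blind forecast of 40.0 kcal/mol for the barrier in electronic energy above the minimum at the reactant end of the path at ωB97M-V/def2-TZVP//B3LYP-D3(BJ)/def2-SVP in the gas phase came out 1.5 kcal/mol too high, which counts as a hit. On the distance between the chain ends, the blind forecast of 2.12 Å for C5-C4 at the transition state came out 0.07 Å too short, which counts as a hit. On the place of the saddle point along the path, the blind forecast that the transition state would be late does not hold: this is a central transition state.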